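The bonds to make and break in `C[C:5]1(C)[CH:1]=[CH:2][C:6](c2ncco2)=[CH:9][S:8]1>>C[C:5](C)=[CH:1]/[CH:2]=[C:6](/c1ncco1)[CH:9]=[S:8]` come to one: S8-C5 breaks, and no atom takes on a new partner. As drawn, from left to right, this step is a six-electron ring opening of a 2H-thiopyran, in which the bond from sulfur to the saturated ring carbon breaks, to an open-chain thiocarbonyl compound with a cis middle double bond. The molecule on the left is a six-membered ring of sulfur S8 and the five carbons C5, C1, C2, C6 and C9, with double bonds at C1-C2 and C6-C9. C5 is the ring carbon with two methyl groups, and its ring neighbours are S8 and C1. C6 carries an oxazole ring, attached through the oxazole carbon that lies between nitrogen and oxygen. C1, C2 and C9 carry one hydrogen each. The molecule on the right is an open chain of five carbons ending in sulfur, running from C5 through C1, C2, C6 and C9 to S8. S8-C9 rises to a double bond, and this is the thiocarbonyl end of the chain, with S8 bonded to C9 alone. C5-C1 rises to a double bond, which places both methyl groups on an alkene carbon at the other end. C2-C6 rises to a double bond at the middle of the chain, with the oxazole ring on C6. C1-C2 and C6-C9 each drop to a single bond. A reaction energy is the difference between the reactant and the product, each at its lowest located minimum; the geometries come from B3LYP-D3(BJ)/def2-SVP and stay the same at both levels; the comparison is of electronic energies in the gas phase. From B3LYP-D3(BJ)/def2-SVP to ωB97M-V/def2-TZVP this step's reaction energy goes from 14.1 kcal/mol to 21.2 kcal/mol, a shift of +7.1 kcal/mol. For this class (290 counted steps), shifts run from +3.8 kcal/mol to +7.0 kcal/mol in eight cases of ten, with a median of +5.6 kcal/mol; among those counted, this step lies over that span. For a further step of this class, the estimate of the reaction energy at ωB97M-V/def2-TZVP is the value at B3LYP-D3(BJ)/def2-SVP plus 5.6 kcal/mol; 1.8 kcal/mol is the margin, as far as that span reaches from the median; such a margin covers the move from one level to the other and says nothing of the error left at the second. For this step the rule yields 14.1 kcal/mol plus 5.6 kcal/mol, that is 19.7 kcal/mol; the calculation at ωB97M-V/def2-TZVP has 21.2 kcal/mol; the difference, 1.5 kcal/mol, is inside the margin; since the margin is the span's longer side, a step beyond the end nearer the median can still lie inside it.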